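A: Start from the drawing, `c1cc(/[CH:5]=[CH:3]/[CH2:4][O:7][C:2]#[N:9])ccn1`. A pyridyl ring sits on C5, which is doubly bonded to C3. C3 carries the methylene C4, and C4 hangs on O7 of a cyanate group, whose carbon C2 is triply bonded to N9.

B: And the product?

A: `c1cc([C@H:5]([N:9]=[C:2]=[O:7])[CH:3]=[CH2:4])ccn1`. The pyridyl ring is still on C5, but now C5 also bears N9 of an isocyanate group, and a vinyl group made of C3 and C4 stands beside it.

B: Then the bookkeeping is clear. N9-C5 forms and O7-C4 breaks.

A: Yes. C4-C3 rises to a double bond, and C3-C5 drops to a single bond. Inside the heteroatom unit, C2-O7 rises to a double bond, and C2-N9 drops from a triple to a double bond. The reacting atoms N9, C2, O7, C4, C3 and C5 make a ring of six atoms at the transition state.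

B: What would one expect from the structures alone?

A: The forecaster reasoned that the carbon-oxygen bond is the weaker and more polarizable of the two. It reasoned that charge building up on the allyl part could spread into the pyridyl ring on C5. The departing oxygen was expected to carry some negative charge. So the forecaster expected the cleavage to run ahead of the new bond to nitrogen.

B: And the position of the saddle point?

A: The forecaster thought that the isocyanate is much the more stable arrangement, so the transition state should come early. It expected a single concerted passage with no intermediate. The forecaster judged that such shifts are easy, and it expected a small penalty from the pyridyl ring in its estimate of the barrier.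

B: Fine. Before any number, fix the conventions.

A: For the energies, the level is B3LYP-D3(BJ)/def2-SVP in the gas phase and the energies are given in electronic energy, unless something else is named; a barrier is counted from the minimum at the reactant end of the path. For the bonds, by bond order is meant the Wiberg bond order in the IAO basis, by charge the IAO charge.

B: Then walk the path. Where do O7 and N9 stand at the top of the profile?

A: Look at the two ends of the allyl unit: at 33% of the stretch of the path in which the bonds change the electronic energy at B3LYP-D3(BJ)/def2-SVP in the gas phase is 14.1 kcal/mol above the minimum at the reactant end of the path, with N9-C5 at 2.47 Å (bond order 0.16), O7-C4 at 2.08 Å (0.31).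

B: That is the saddle point itself?

A: It is; the transition state comes at 33% of the stretch of the path in which the bonds change.

B: State that as a barrier, and give me the second level beside it.

A: The path itself has a barrier of 14.1 kcal/mol in electronic energy above the minimum at the reactant end of the path at B3LYP-D3(BJ)/def2-SVP in the gas phase. The single-point energy on the same geometries yields a barrier of 19.0 kcal/mol in electronic energy above the minimum at the reactant end of the path at ωB97M-V/def2-TZVP//B3LYP-D3(BJ)/def2-SVP in the gas phase.

B: How does the estimate compare?

A: On the height, the blind forecast of 22.0 kcal/mol for the barrier in electronic energy above the minimum at the reactant end of the path at B3LYP-D3(BJ)/def2-SVP in the gas phase lies 7.9 kcal/mol over the calculated value.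

B: Now go past the top. What should I watch?

A: Watch the distance from N9 to the carbon that bears the pyridyl ring, and how much is left between O7 and the methylene.

B: Pick a point on the product side.

A: Take this one: at 75% of the stretch of the path in which the bonds change the electronic energy at B3LYP-D3(BJ)/def2-SVP in the gas phase is 1.2 kcal/mol above the minimum at the reactant end of the path, with N9-C5 at 1.83 Å (bond order 0.63), O7-C4 at 2.60 Å (0.04).

B: Which of the two bonds changes sooner?

A: As for the sequence, the blind forecast that O7-C4 would change before N9-C5 along the path holds: along the path O7-C4 changes before N9-C5.

B: Is there any resting place between them?

A: The forecast that the path would run in one stage holds: the path has a single stage.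

B: And the location of the saddle point, judged by the bonds?

A: Regarding its place, the forecast that the transition state would be early does not hold: judged by how far the bond changes have come, the transition state is central.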